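In `COC(=O)C[C:5]#[N+:2][N-:6]/[C:4](OC)=[N:8]/C>>COC(=O)C[c:5]1[n:8](C)[c:4](OC)[n:6][n:2]1`, the left side has a methylene group on C5, and that methylene carries a methyl ester; N8 carries a methyl group, and C4, the carbon between N6 and N8, carries a methoxy group. As drawn, from left to right, this step is a ring closure of an N-imidoyl nitrile imine to a 4H-1,2,4-triazole. The reactant is an open chain with two formal charges: N2 is positive and N6 is negative. C5 is joined to N2 by a triple bond, N2 is joined to N6, N6 is joined to C4 by a single bond, and C4 is joined to N8 by a double bond. The two ends of this chain are C5 and N8. The product is a neutral molecule with a five-membered ring. C5-N8 is the one new bond, and no bond is gone. With the ring written in alternating double and single bonds, N6-C4 rises to a double bond, C4-N8 drops to a single bond, and C5-N2 is a double bond where the reactant has a triple one. In the product, N8 is the ring nitrogen that bears the methyl group and stands between C4 and C5. Each reaction energy is taken between the reactant and the product, each at its lowest located minimum; the two levels differ in how the energy is computed, not in the structures: the geometries are those of B3LYP-D3(BJ)/def2-SVP; all energies are electronic energies in the gas phase. For this step the calculation gives a reaction energy of -56.2 kcal/mol at B3LYP-D3(BJ)/def2-SVP and of -54.6 kcal/mol at B3LYP-D3(BJ)/def2-TZVP; that is a shift of +1.6 kcal/mol. Within the class, over 65 counted steps, the median shift is +1.7 kcal/mol and eight of ten fall between +1.0 kcal/mol and +2.2 kcal/mol; among those counted, this step lies inside that span. With a further step of this class in hand, its reaction energy at B3LYP-D3(BJ)/def2-SVP plus 1.7 kcal/mol stands for the one at B3LYP-D3(BJ)/def2-TZVP; 0.7 kcal/mol is the margin, that span's farthest reach from its median; it is the shift's spread that the margin measures: how near either level comes to the true value is another matter. On this step: -56.2 kcal/mol plus 1.7 kcal/mol gives -54.5 kcal/mol; the calculation at B3LYP-D3(BJ)/def2-TZVP has -54.6 kcal/mol, a gap of 0.1 kcal/mol, inside the margin; the rule aside, 1.6 kcal/mol separates the value at B3LYP-D3(BJ)/def2-SVP from the value at B3LYP-D3(BJ)/def2-TZVP. B3LYP-D3(BJ)/def2-TZVP puts this step's reaction energy too high: on the same geometries ωB97M-V/def2-TZVP gives -63.8 kcal/mol.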